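The hydrogen member, as drawn: `[CH:8]#[N+:6][CH2-:9].Fc1ccccc1[C:3]#[CH:4]>>Fc1ccccc1[C:3]1=[CH:4][CH:8]=[N:6][CH2:9]1`. The phenyl member, as drawn: `c1ccc([C:8]#[N+:6][CH2-:9])cc1.Fc1ccccc1[C:3]#[CH:4]>>Fc1ccccc1[C:3]1=[CH:4][C:8](c2ccccc2)=[N:6][CH2:9]1`. Each of the two reactions drawn here, read from left to right, is a 1,3-dipolar cycloaddition of a nitrile ylide to an alkyne.

One change separates the two structures: the group on C8, which is hydrogen in the hydrogen member and phenyl in the phenyl member. Keep the atoms straight. The ylide is a three-atom chain with C8 at one end, N6 in the middle with a formal positive charge, and C9 at the other end, a methylene carbon with a formal negative charge. C8 is triple-bonded to N6. The alkyne partner is the same molecule in both members: a benzene ring bearing fluorine, with the alkyne attached through C3 to the ring carbon next to the fluorine. C4 is the alkyne's terminal carbon and carries a hydrogen.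

In both members two bonds form, C8-C4 and C9-C3, and no bond is drawn as breaking. The C4-C3 triple bond drops to a double bond, and the triple bond between C8 and N6 drops to a double bond too. The changed group sits directly on C8, an atom that gains a bond.

Each product is a neutral five-membered ring made of C3, C4, C8, N6 and C9. C3 carries the fluorophenyl ring, C4 keeps its hydrogen and C9 is a ring methylene. C8 carries hydrogen in the hydrogen member's product and phenyl in the phenyl member's product.

The numbers compared are electronic energies in the gas phase; gaps of 1.0 kcal/mol or less are left uncalled; both members' barriers are counted from the separated molecules; both levels use one set of geometries, optimised at B3LYP-D3(BJ)/def2-SVP. At B3LYP-D3(BJ)/def2-SVP, the hydrogen member has a barrier of 4.7 kcal/mol and the phenyl member one of 3.2 kcal/mol; the phenyl member's is the lower by 1.5 kcal/mol. At ωB97M-V/def2-TZVP the calculation gives 7.9 kcal/mol for the hydrogen member and 7.4 kcal/mol for the phenyl member; at 0.5 kcal/mol apart the two are too close to call. Going from B3LYP-D3(BJ)/def2-SVP to ωB97M-V/def2-TZVP, the barrier of the hydrogen member moves by +3.2 kcal/mol, that of the phenyl member by +4.2 kcal/mol; taken as the phenyl member's barrier less the hydrogen member's, the gap is -1.5 kcal/mol at B3LYP-D3(BJ)/def2-SVP and -0.5 kcal/mol at ωB97M-V/def2-TZVP, a move of 1.0 kcal/mol. Over 136 counted pairs, made of 153 reactions of this class, barriers move by 2.8 kcal/mol in the median, gaps by 0.5 kcal/mol, each taken without its sign; in eight of ten pairs the gap moves by 0.7 kcal/mol at most; of the 99 pairs whose gap is called at B3LYP-D3(BJ)/def2-SVP, the order at ωB97M-V/def2-TZVP is the same in 71, the reverse in none and too close to call in 28; the count takes in this pair too. For a further pair of this class, the gap at B3LYP-D3(BJ)/def2-SVP stands for the gap at ωB97M-V/def2-TZVP, give or take 0.7 kcal/mol in eight cases of ten; a barrier by itself moves by 2.8 kcal/mol in the median, at least twice as far as a gap (0.5 kcal/mol); none of these numbers says how accurate either level is. The gap of this pair moves by 1.0 kcal/mol, which lies beyond the 0.7 kcal/mol that covers eight cases of ten; and the order that is called at B3LYP-D3(BJ)/def2-SVP cannot be called at ωB97M-V/def2-TZVP.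

How often such an estimate holds was counted on some computed cases of the class; for further cases it may hold less often.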